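The bonds to make and break come straight off the drawing: `COC(=O)[C:9]1=[C:1](OC(C)C)[N:4](C)[C:5](=[O:10])[C:2]1=[O:6]>>COC(=O)[C:9](/[C:1](OC(C)C)=[N:4]/C)=[C:2]=[O:6].[C-:5]#[O+:10]`. As drawn, from left to right, this step is a loss of carbon monoxide from a pyrrole-2,3-dione to an imidoylketene.

N4-C5 and C5-C2 are the two bonds that break, and no bond between new partners is drawn anywhere in the step. The reactant `COC(=O)[C:9]1=[C:1](OC(C)C)[N:4](C)[C:5](=[O:10])[C:2]1=[O:6]` is a five-membered ring of C9, C1, N4, C5 and C2, with a carbon-carbon double bond between C9 and C1. C9 carries the methyl ester group, C1 carries the isopropoxy group through its oxygen, and N4 carries a methyl group. C5 and C2 are neighbouring carbonyl carbons, with O10 on C5 and O6 on C2. C5 is bonded to N4, C2 and O10, and both breaking bonds end at it. C5 leaves with O10 as `[C-:5]#[O+:10]`, drawn with a negative formal charge on carbon and a positive one on oxygen, and C5-O10 rises to a triple bond. The rest of the ring opens into the chain `C/[N:4]=[C:1](\OC(C)C)[C:9](=[C:2]=[O:6])C(=O)OC`. N4-C1 rises to a double bond, which gives an imine carbon at C1 bearing the isopropoxy group. C9-C1 drops to a single bond. C2-C9 rises to a double bond. C2 now has two double bonds, one to C9 and one to O6, and this is the ketene unit, with the ester group on its C9 end.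

The barriers told here are electronic energies, all at B3LYP-D3(BJ)/def2-SVP; every structure stays as optimised in the gas phase; a solvent model changes the energy alone; as its zero a barrier has the reactant at its lowest located minimum. For this step the calculation gives a barrier of 47.0 kcal/mol in the gas phase and of 52.6 kcal/mol in a conductor-like polarizable continuum model of acetonitrile: the change of medium shifts the barrier by +5.6 kcal/mol. Across the 245 steps counted in this class, the shift of the barrier has +5.1 kcal/mol as its median and +4.0 kcal/mol to +6.0 kcal/mol as the span of eight in ten; this step belongs to those counted and lies within that span. For a further step that belongs to this class, to get the barrier in the conductor-like model of acetonitrile, add 5.1 kcal/mol to the one in the gas phase, the margin being 1.1 kcal/mol, the span's greatest distance from the median; the margin tells how well the one medium's barrier can stand in for the other's, nothing on the continuum model's accuracy. Taking this step as the case, 47.0 kcal/mol plus 5.1 kcal/mol is 52.1 kcal/mol; the barrier computed in the conductor-like model of acetonitrile is 52.6 kcal/mol; the two lie 0.5 kcal/mol apart, inside the margin; had nothing been added, 5.6 kcal/mol would lie between the two.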